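`C/[CH:7]=[CH:5]/[CH:2]=[CH2:3].C1COC([CH:1]=[O:6])O1`

On C1, the aldehyde carbon, sits the group that varies; C7, one end of the diene, carries a methyl group. The diene in both members is `C=C/C=C/C`. In `[O:6]=[CH:1]C1OCCO1` the group on C1 is a 1,3-dioxolan-2-yl, its two oxygens tied into a five-membered ring; in `COC(C=O)OC` it is a dimethoxymethyl, with the two oxygens in separate methoxy groups.

Written out, the first reaction is `C/[CH:7]=[CH:5]/[CH:2]=[CH2:3].C1COC([CH:1]=[O:6])O1>>C[C@H:7]1[CH:5]=[CH:2][CH2:3][O:6][C@H:1]1C1OCCO1` and the second is `C/[CH:7]=[CH:5]/[CH:2]=[CH2:3].COC(OC)[CH:1]=[O:6]>>COC(OC)[C@@H:1]1[C@H:7](C)[CH:5]=[CH:2][CH2:3][O:6]1`. C7-C1 and C3-O6 form, so a six-membered ring closes with O6 in it. As drawn, C5-C2 rises to a double bond, while C7-C5, C2-C3 and C1-O6 each drop to a single bond. The varied group stands on C1, an atom that gains a bond, and nothing else differs.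

The forecaster judged that the two groups would act on C1 alike electronically. It reasoned that the difference would lie in shape and conformation. It pictured the ring-tied group as compact toward the methyl on C7. It thought the two freely rotating methoxy arms would have to keep clear of that methyl and would lose rotational freedom. The forecaster expected the 1,3-dioxolan-2-yl member to have the lower barrier, and it expected the gap to be small.

Here the level is ωB97M-V/def2-TZVP//B3LYP-D3(BJ)/def2-SVP in the gas phase, energies are told in electronic energy and a barrier is measured from the separated molecules, save where something else is named. On the two members side by side, the blind forecast that the 1,3-dioxolan-2-yl member would have the lower barrier holds: the barrier in electronic energy above the separated molecules at ωB97M-V/def2-TZVP//B3LYP-D3(BJ)/def2-SVP in the gas phase for the dimethoxymethyl member, 23.2 kcal/mol, is higher than that for the 1,3-dioxolan-2-yl member, 20.4 kcal/mol. As for the size, the blind forecast of 1.2 kcal/mol for the gap by which the 1,3-dioxolan-2-yl member would lie below the other, both barriers taken in electronic energy above the separated molecules at ωB97M-V/def2-TZVP//B3LYP-D3(BJ)/def2-SVP in the gas phase, came out 1.6 kcal/mol too small, which counts as a hit. From one member to the other, the barrier in electronic energy above the separated molecules at ωB97M-V/def2-TZVP//B3LYP-D3(BJ)/def2-SVP in the gas phase of the 1,3-dioxolan-2-yl member lies 2.8 kcal/mol below that of the dimethoxymethyl member.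

Now the two transition states, both endo, each with the reacting atoms in a ring of six. Charges are IAO charges and bond orders are Wiberg bond orders in the IAO basis, at B3LYP-D3(BJ)/def2-SVP. The group stands on C1. The bond to ask about next is C7-C1, the new bond at that atom. C7-C1 at the transition state of the 1,3-dioxolan-2-yl member, 2.03 Å, is shorter than that bond at the transition state of the dimethoxymethyl member, 2.07 Å. Then comes the new bond at the other end of the carbonyl. C3-O6 at the transition state of the 1,3-dioxolan-2-yl member, 2.04 Å, is longer than that bond at the transition state of the dimethoxymethyl member, 2.00 Å. At the carbonyl oxygen itself, the charge on O6 at the transition state of the dimethoxymethyl member, -0.43 e, is more positive than that at the transition state of the 1,3-dioxolan-2-yl member, -0.46 e. Turning to the carbons of the reacting ends, the two members are about the same in the charge on C7, the charge on C3 and the charge on C1, all at the transition state. For the place of the saddle point along the path, the transition state is central in both members.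

Where the step ends, the reaction energy in electronic energy between the separate, relaxed molecules of the two sides at ωB97M-V/def2-TZVP//B3LYP-D3(BJ)/def2-SVP in the gas phase for the dimethoxymethyl member, -29.2 kcal/mol, and that for the 1,3-dioxolan-2-yl member, -29.4 kcal/mol, are about the same. Back to the barriers for one last look, the barrier in electronic energy above the separated molecules at B3LYP-D3(BJ)/def2-SVP in the gas phase for the dimethoxymethyl member, 17.6 kcal/mol, is higher than that for the 1,3-dioxolan-2-yl member, 14.4 kcal/mol.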